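On the left of `C[C:3](=[O:1])[C@@H:9](CC#N)[SiH3:7]>>C/[C:3]([O:1][SiH3:7])=[CH:9]/CC#N`, C9 carries a silyl group, a cyanomethyl group and one hydrogen, and it is bonded to the carbonyl carbon C3, which bears a methyl group and the oxygen O1.

The step drawn here, read from left to right, is a 1,3-shift of a silyl group from carbon to oxygen.

The reactant is a ketone that also holds a nitrile, with the cyano group one methylene away from C9, and C9 is a stereocentre as drawn. The product is a silyl enol ether. On the product side, Si7-O1 is the new bond, and Si7-C9 is lost. C9-C3 rises to a double bond, and C3-O1 drops to a single bond. C9 is no stereocentre in the product. Its double bond is drawn with O1 and the cyanomethyl group on the same side, and with the methyl group on the opposite side.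

The geometries come from B3LYP-D3(BJ)/def2-SVP and stay the same at both levels; the energies are electronic, in the gas phase; reaction energies are differences between the reactant and the product, each at its lowest located minimum. This step's reaction energy reads -6.9 kcal/mol at B3LYP-D3(BJ)/def2-SVP and -9.8 kcal/mol at B3LYP-D3(BJ)/def2-TZVP, a shift of -2.9 kcal/mol. Among the 203 steps counted for this class, the same change of level shifts the reaction energy by -2.5 kcal/mol in the median, by -3.3 kcal/mol to -1.8 kcal/mol in eight of ten; this step is among those counted and lies inside that span. As to a further step of the class, its reaction energy at B3LYP-D3(BJ)/def2-SVP less 2.5 kcal/mol stands for the one at B3LYP-D3(BJ)/def2-TZVP, with a margin of 0.8 kcal/mol (how far the span above reaches from its median); the margin is on the shift between the two levels alone, not on how accurate either level is. Applied to this step, the rule turns -6.9 kcal/mol into -9.4 kcal/mol (less 2.5 kcal/mol), against -9.8 kcal/mol at B3LYP-D3(BJ)/def2-TZVP; 0.4 kcal/mol apart, inside the margin.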